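We begin with the ring of six reacting atoms, and for that we draw the reaction on the board: `CC[c:1]1o[cH:7][cH:8][cH:3]1.FC(F)[CH:2]=[O:4]>>CC[C@:1]12O[C@H:7]([CH:8]=[CH:3]1)[C@H:2](C(F)F)[O:4]2`. As drawn, from left to right, this step is a hetero-Diels-Alder reaction of a diene with a heterodienophile. The ring runs C1, C3, C8, C7, C2, O4, closing back on C1. The ethyl group stands on C1 and the difluoromethyl group on C2. C7-C2 forms and C1-O4 forms, and these are the two new bonds of the step. In the drawing, C8-C3 rises to a double bond, while C7-C8, C3-C1 and C2-O4 each drop to a single bond. The transition state in the calculation is endo, with the difluoromethyl group as the reference group.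

How high is the saddle point of this step? In which kind of energy, and counted from where? We fix a convention first: what follows is electronic energy at ωB97M-V/def2-TZVP on geometries from B3LYP-D3(BJ)/def2-SVP in the gas phase, with each barrier counted from the separated molecules, wherever nothing else is named. On that footing the saddle point carries a barrier of 13.8 kcal/mol above the separated molecules, in electronic energy at ωB97M-V/def2-TZVP//B3LYP-D3(BJ)/def2-SVP in the gas phase.

Now we go through the kinds of energy, one at a time. Zero-point energy is the vibrational energy that every molecule keeps in its lowest quantum state, even at absolute zero. With that term in, the saddle point carries a barrier of 15.5 kcal/mol above the separated molecules, in electronic energy with zero-point energy at ωB97M-V/def2-TZVP//B3LYP-D3(BJ)/def2-SVP in the gas phase. Next on the board comes a barrier of 14.6 kcal/mol above the separated molecules, in enthalpy at ωB97M-V/def2-TZVP//B3LYP-D3(BJ)/def2-SVP in the gas phase. Then we write up a barrier of 29.2 kcal/mol above the separated molecules, in free energy (harmonic, 1 atm) at ωB97M-V/def2-TZVP//B3LYP-D3(BJ)/def2-SVP in the gas phase. We turn to the low modes, and here we note a barrier of 29.5 kcal/mol above the separated molecules, in free energy (low modes after Grimme, 1 atm) at ωB97M-V/def2-TZVP//B3LYP-D3(BJ)/def2-SVP in the gas phase. Last comes the standard state. For the harmonic treatment we have a barrier of 27.3 kcal/mol above the separated molecules, in free energy (harmonic, 1 M) at ωB97M-V/def2-TZVP//B3LYP-D3(BJ)/def2-SVP in the gas phase. For the low modes we have a barrier of 27.6 kcal/mol above the separated molecules, in free energy (low modes after Grimme, 1 M) at ωB97M-V/def2-TZVP//B3LYP-D3(BJ)/def2-SVP in the gas phase.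

So far every count starts from the separated molecules. The two partners also form a complex, a minimum at the reactant end of the path, and the count can start there. The saddle point then carries a barrier of 18.9 kcal/mol above the complex of the two partners, in electronic energy at ωB97M-V/def2-TZVP//B3LYP-D3(BJ)/def2-SVP in the gas phase. The free-energy count from that complex gives a barrier of 22.5 kcal/mol above the complex of the two partners, in free energy (harmonic, 1 atm) at ωB97M-V/def2-TZVP//B3LYP-D3(BJ)/def2-SVP in the gas phase.

The geometries have a gap of their own between these two zeros. Counted from the complex of the two partners the barrier in electronic energy at B3LYP-D3(BJ)/def2-SVP in the gas phase is 7.4 kcal/mol higher than counted from the separated molecules. Keep basis-set superposition in mind: with a double-zeta basis, partners that sit close use each other's basis functions, so the complex and the saddle point both come out a few kcal/mol too low relative to the separated molecules.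

Where does the step lead? The path has a reaction energy of 4.3 kcal/mol between the minima at the two ends of the path, in electronic energy at B3LYP-D3(BJ)/def2-SVP in the gas phase. The step shows a reaction energy of -2.0 kcal/mol between the minima at the two ends of the path, in electronic energy at ωB97M-V/def2-TZVP//B3LYP-D3(BJ)/def2-SVP in the gas phase.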